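Which bonds change in the step `C[C@@H:8]1[C:7](=[O:6])[CH2:5][CH:9]=[C:2]1c1cc(F)cc(F)c1>>C/[CH:8]=[C:2](\c1cc(F)cc(F)c1)[CH:9]=[CH2:5].[C-:7]#[O+:6]`, and how high is its barrier?

C7 is the carbonyl carbon and carries O6. It has two ring neighbours: C8, which bears a methyl group and one hydrogen, and C5, a methylene carbon. Next to C8 stands C2, which carries the difluorophenyl group, with each fluorine meta to the bond to C2. C2 is double-bonded to C9, a ring carbon with one hydrogen, and C9 is bonded to C5, which completes the ring. The five-membered ring thus runs C8, C7, C5, C9, C2.

The products say what must happen. Carbon monoxide contains C7 and O6, so C7 must part from both of its ring neighbours: C8-C7 breaks and C5-C7 breaks. This opens the ring and leaves the four carbons C8, C2, C9 and C5 as a chain, with C8 and C5 each short of one bond. The drawn diene settles how that chain is bonded: C8-C2 rises to a double bond, C9-C5 rises to a double bond, and C2-C9 drops to a single bond. No hydrogen changes its place. The methyl group stays on C8, now at one end of the diene, and C5 is the methylene end at the other. The difluorophenyl group stays on C2, an inner carbon of the diene. C8, a stereocentre in the ketone, is an alkene carbon in the product.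

Energies are electronic, at B3LYP-D3(BJ)/def2-SVP; the barrier is counted from the minimum at the reactant end of the path; each number in a solvent rests on single points at the gas-phase geometries and is set against the gas phase; 0.5 kcal/mol or less counts as about the same. For this extrusion of carbon monoxide the calculation finds a barrier of 53.6 kcal/mol in the gas phase. Acetonitrile raises the barrier by 2.3 kcal/mol in the conductor-like model and raises it by 3.7 kcal/mol in SMD. Toluene raises the barrier by 1.3 kcal/mol in the conductor-like model and raises it by 2.7 kcal/mol in SMD. Of the two solvents in the conductor-like model, acetonitrile gives the higher barrier, by 1.0 kcal/mol. The charges are IAO charges. The labelled atoms are the five ring carbons C2, C5, C7, C8 and C9 and the carbonyl oxygen O6; at them C8-C7 and C5-C7 break, C8-C2 and C9-C5 rise to double bonds, C2-C9 drops to a single bond, and C7-O6 rises to a triple bond. The labelled atoms bear 0.38 e less charge, whatever its sign, at the transition state than at the reactant end of the path. In every 100 steps computed alike whose labelled atoms bear over 0.10 e less charge, signs aside, at the transition state, acetonitrile in the conductor-like model lowers the barrier in 31, raises it in 34 and leaves it about the same in 35: this step belongs to the 34 with the higher barrier; in SMD acetonitrile raises this step's barrier.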